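`CC(=O)[N-:2]/[N+:8](C)=[N:4]/C.C[C:5]#[CH:7]>>CC(=O)[N:2]1[N:8](C)[N:4](C)[CH:7]=[C:5]1C`

`CC(=O)[N-:2]/[N+:8](C)=[N:4]/C.Br[C:5]#[CH:7]>>CC(=O)[N:2]1[N:8](C)[N:4](C)[CH:7]=[C:5]1Br`

Taken from left to right as drawn, the one reaction is a 1,3-dipolar cycloaddition of an azimine to an alkyne and so is the other.

The two structures differ at one position: C5 of the alkyne bears a methyl group in the methyl member and a bromine atom in the bromo member. In both members the left-hand side consists of two separate molecules, the open azimine chain of N2, N8 and N4 and the terminal alkyne, whose C7 bears hydrogen. N2 carries the acetyl group and a formal negative charge, N8 a formal positive charge, and the double bond of the chain lies between N8 and N4. The right-hand side of each member is one molecule, a ring of five atoms made up of N2, N8, N4, C7 and C5, and it has neither formal charge. Two bonds are new on that side: N4-C7 and N2-C5. None of the bonds drawn on the left-hand side is gone; N4-N8, double on the left-hand side, is drawn single on the right-hand side, and C7-C5, triple on the left-hand side, is drawn double there. The changed group stands directly on C5 on both sides: at one end of the triple bond on the left-hand side, and on the ring carbon joined to N2 and C7 on the right-hand side. C5 is itself an atom whose bonds change.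

The four numbers rest on the structures optimised at B3LYP-D3(BJ)/def2-SVP; either member's reaction energy is a difference between the separate, relaxed molecules of the two sides: right-hand side less left-hand side; which member has the lower, that is the more negative, reaction energy is said only for differences above 1.0 kcal/mol; the reaction energies compared are electronic ones, for the gas phase. At B3LYP-D3(BJ)/def2-SVP, -66.0 kcal/mol is computed as the reaction energy of the methyl member, -67.5 kcal/mol as that of the bromo member: a difference of 1.5 kcal/mol, and the bromo member lies lower. For the reaction energy at ωB97M-V/def2-TZVP the calculation returns -64.2 kcal/mol for the methyl member and -66.1 kcal/mol for the bromo member; the two differ by 1.9 kcal/mol, with the bromo member the lower. The difference, the bromo member's reaction energy less the methyl member's, is what a formal exchange would cost or give: the bromo member's reaction forwards together with the methyl member's backwards. The step from B3LYP-D3(BJ)/def2-SVP to ωB97M-V/def2-TZVP changes the reaction energy of the methyl member by +1.8 kcal/mol and that of the bromo member by +1.4 kcal/mol; with its sign, the difference is -1.5 kcal/mol before and -1.9 kcal/mol after the change, 0.4 kcal/mol apart. From 377 reactions of this class 570 pairs were formed and counted: by size, reaction energies shift by 1.6 kcal/mol in the median and differences change by 1.1 kcal/mol; eight in ten differences change by no more than 2.0 kcal/mol; 447 pairs can be ranked at B3LYP-D3(BJ)/def2-SVP, and at ωB97M-V/def2-TZVP the ranking is unchanged in 417, reversed in 1 and lost, as too close, in 29; this pair was itself counted. On a further pair from this class, the difference at B3LYP-D3(BJ)/def2-SVP serves as the estimate at ωB97M-V/def2-TZVP, to within 2.0 kcal/mol eight times out of ten; of the 447 ranked pairs the ranking survives in 417; the 1.1 kcal/mol of a difference compares with 1.6 kcal/mol for a reaction energy on its own: larger, though not double; what is measured is the change of level, not the error of either level. Carried over unchanged, this pair's difference would be off by 0.4 kcal/mol, within the 2.0 kcal/mol allowed; the bromo member stays the lower member, at B3LYP-D3(BJ)/def2-SVP and at ωB97M-V/def2-TZVP.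

How often such an estimate holds was counted on some computed cases of the class; for further cases it may hold less often.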